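Start with what is drawn and with nothing else: `[NH:2]=[CH2:8].[H]/N=[CH:4]/[CH:9](C=C)[NH2:3]>>[H]/[N:3]=[CH:9]/C=C.[H]/N=[CH:4]/[CH2:8][NH2:2]`. One molecule, `[CH2:8]=[NH:2]`, is a plain imine: C8 is a methylene end, double-bonded to N2, and N2 carries one hydrogen. The other, `[H]/N=[CH:4]/[CH:9]([NH2:3])C=C`, is built around C9, which bears a hydrogen and three groups: a vinyl group, the amino group of N3, and the imine carbon C4. H3 is one of the two hydrogens on N3.

What has to change can be read by comparing the two sides of the arrow. C8-C4 forms and N2-H3 forms. C4-C9 breaks and H3-N3 breaks. C9-N3 rises to a double bond, and C8-N2 drops to a single bond. C4 thus passes from C9 to C8, and H3 passes from N3 to N2. Two molecules result: `[H]/[N:3]=[CH:9]/C=C`, in which the vinyl group sits on the new imine carbon C9, and `[H]/N=[CH:4]/[CH2:8][NH2:2]`, in which C8 links C4 to N2. Followed round, the reacting atoms run C8, C4, C9, N3, H3, N2 and back to C8, a ring of six atoms at the transition state.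

The drawing leaves three things open. Where along the path does the transition state lie? How high is the climb to it? And do the bonds change together or one after the other?

Any number needs its terms stated before it can be judged. Unless something else is named, an energy here is an electronic energy at B3LYP-D3(BJ)/def2-SVP in the gas phase, and a barrier is counted from the complex of the two partners. The bond orders are of Wiberg's kind, in the IAO basis.

What has to be inspected is how C4 stands between C8 and C9, and how H3 stands between N3 and N2. 50% into the stretch of the path in which the bonds change, the electronic energy at B3LYP-D3(BJ)/def2-SVP in the gas phase stands at 53.5 kcal/mol above the complex of the two partners; C8-C4 is 1.90 Å long (bond order 0.51), N2-H3 is 1.57 Å long (0.22), C4-C9 is 2.07 Å long (0.42), H3-N3 is 1.09 Å long (0.69).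

Is that point itself the saddle point, or does the saddle point lie elsewhere? The transition state lies at 52% of the stretch of the path in which the bonds change. And what is its place when the bonds themselves are the measure? Judged by how far the bond changes have come, the transition state is central.

How high is the climb, and what does a second level make of it? Computed, the climb comes out as a 53.5 kcal/mol barrier in electronic energy above the complex of the two partners at B3LYP-D3(BJ)/def2-SVP in the gas phase, and right beside it stands a 63.0 kcal/mol barrier in electronic energy above the complex of the two partners at ωB97M-V/def2-TZVP//B3LYP-D3(BJ)/def2-SVP in the gas phase.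

Now the sequence. Does the path pause anywhere on the way? The path has a single stage. Does H3 leave N3 and reach N2 in one movement, or does it stand free in between? Along the path H3-N3 and N2-H3 change together. The check on this is where each of the two bonds passes its midpoint. H3-N3 is half changed at 63% of the stretch of the path in which the bonds change, and N2-H3 is half changed at 63% of that stretch. Where do the two carbon bonds at C4 stand on the same scale? C8-C4 is half changed at 50% of that stretch, and C4-C9 is half changed at 46% of that stretch.

One look remains: how much of C4-C9 and H3-N3 is left, and how much of C8-C4 and N2-H3 has been built, at the close of the stretch. 99% into the stretch of the path in which the bonds change, the electronic energy at B3LYP-D3(BJ)/def2-SVP in the gas phase stands at 11.2 kcal/mol above the complex of the two partners; C8-C4 is 1.56 Å long (bond order 0.96), N2-H3 is 1.02 Å long (0.82), C4-C9 is 2.45 Å long (0.04), H3-N3 is 1.76 Å long (0.10). At 99% of that stretch the path is not yet at its end: the energy there lies 20.5 kcal/mol above the minimum at the product end of the path. The calculation gives a reaction energy in electronic energy between the minima at the two ends of the path at B3LYP-D3(BJ)/def2-SVP in the gas phase that comes to -9.3 kcal/mol.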